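Question: how does `CN(O)C(=O)CC(N)=O` split into `C=C=O` and `CN(O)C(N)=O`, where on the path does the transition state lie, and what does the climb cost?

Start with the groups as drawn in `C[N:5](O)[C:3](=[O:9])[CH2:2][C:4](N)=O`. N5 carries a methyl group and a hydroxyl group and is bonded to the carbonyl carbon C3, whose oxygen is O9. C3 is joined to the methylene carbon C2, and C2 is joined to C4, the carbonyl carbon of a primary amide. The products show what must happen to this chain. N5-C4 forms, so the nitrogen with its two substituents ends up on the amide carbon. C2-C4 breaks and N5-C3 breaks, which sets free the unit of C2, C3 and O9. The bond C2-C3 rises to a double bond in that fragment. At the transition state N5, C3, C2 and C4 make a ring of four atoms, with O9 standing outside it.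

What would one expect from the structures alone? The forecaster reasoned that a ring of four would force the lone pair of N5 onto C4 from a poor angle. It reasoned that N5 should be a weak nucleophile, since its lone pair was thought to be shared with the carbonyl group at C3 and its hydroxyl group was thought to pull electrons away. The forecaster judged C4 to be only moderately electrophilic, and it expected the split into two molecules to cost bond energy. From all this the forecaster expected a high barrier. On the sequence, the forecaster pictured N5 swinging over to C4 while still attached to C3, so that N5-C4 should change before N5-C3. The forecaster argued that the cleavages would come after the saddle point, so the transition state should be late, but that inference is mistaken: cleavages still to come would make it early in those bonds. The forecaster concluded that formation preceding cleavage would give the path two stages.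

Now to the computed path. As a convention, energies are given in electronic energy at B3LYP-D3(BJ)/def2-SVP in the gas phase, unless something else is named, and a barrier is counted from the minimum at the reactant end of the path. For what is said of the bonds, the bond orders are of Wiberg's kind, in the IAO basis and the charges are IAO charges.

Where does the saddle point stand? The calculation finds that the transition state lies at 30% of the stretch of the path in which the bonds change. The top of the path corresponds to a barrier of 63.9 kcal/mol in electronic energy above the minimum at the reactant end of the path at B3LYP-D3(BJ)/def2-SVP in the gas phase. Beside it stands a barrier of 66.2 kcal/mol in electronic energy above the minimum at the reactant end of the path at ωB97M-V/def2-TZVP//B3LYP-D3(BJ)/def2-SVP in the gas phase. On the height of the climb, the blind forecast of 50.0 kcal/mol for the barrier in electronic energy above the minimum at the reactant end of the path at B3LYP-D3(BJ)/def2-SVP in the gas phase came out 13.9 kcal/mol too low. The blind forecast that the transition state would be late does not hold: judged by how far the bond changes have come, the transition state is central.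

Past the top, look at the nitrogen and its two carbon neighbours, and at the gap between the methylene carbon and the amide carbon: at 50% of the stretch of the path in which the bonds change the electronic energy at B3LYP-D3(BJ)/def2-SVP in the gas phase is 46.0 kcal/mol above the minimum at the reactant end of the path, with N5-C4 at 1.59 Å (bond order 0.76), C2-C4 at 2.50 Å (0.05), N5-C3 at 1.63 Å (0.68). What remains to watch is the contact that still ties the nitrogen to the departing fragment. At the end of the stretch the three bonds stand as follows: at 100% of that stretch the energy is 28.4 kcal/mol, with N5-C4 at 1.42 Å (bond order 1.00), C2-C4 at 3.15 Å (0.00), N5-C3 at 2.32 Å (0.16).

Do the two bonds at the nitrogen change one after the other? In the optimised saddle point N5-C4 and N5-C3 are about equally far along at the transition state. As to the sequence, the blind forecast that N5-C4 would change before N5-C3 along the path has the numbers leaning in its favour: the bond orders past the top put N5-C4 ahead, though not by enough on every measure for a firm call. Concerning the shape of the path as a whole, the forecast that the path would run in two stages does not hold: the path runs in one stage.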